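Which bonds have to be made and broken in `C/[CH:3]=[CH:2]/[CH:8]=[CH:7]\[C:4](OC(F)(F)F)=[C:1]=O>>C[C@@H:3]1[CH:2]=[CH:8][CH:7]=[C:4](OC(F)(F)F)[C:1]1=O`? None has to be broken outright. The one bond to be made is C1-C3, and it joins the two ends of the stretch of six carbons that runs C3, C2, C8, C7, C4, C1.

The step drawn here, read from left to right, is a six-electron ring closure of a dienylketene to a cyclohexa-2,4-dienone.

What does the open molecule look like, atom by atom? The reactant `C/[CH:3]=[CH:2]/[CH:8]=[CH:7]\[C:4](=[C:1]=O)OC(F)(F)F` is a single chain. Its methyl group stands on C3, which also carries one hydrogen. A double bond joins C3 and C2, a single bond joins C2 and C8, a double bond joins C8 and C7, and a single bond joins C7 and C4. C4 and C1 are joined by a double bond, and C1 holds a second double bond to its oxygen, so C4, C1 and that oxygen make up the ketene unit. C2, C8 and C7 each carry one hydrogen.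

What does the closed molecule look like? The product `C[C@@H:3]1[CH:2]=[CH:8][CH:7]=[C:4](OC(F)(F)F)[C:1]1=O` is a six-membered ring of carbons, with C1, C3, C2, C8, C7 and C4 in that order around it. C1 is now a ketone carbon, bonded to C3, to C4 and to its oxygen. C3 now has four single bonds, to C1, to C2, to the methyl group and to its hydrogen, and it is drawn with a defined configuration. The two carbon-carbon double bonds of the ring lie between C2 and C8 and between C7 and C4.

How do the bonds along the chain change on the way from one to the other? C2-C3 drops to a single bond. C8-C2 rises to a double bond. C7-C8 drops to a single bond. C4-C7 rises to a double bond. C1-C4 drops to a single bond. With C1-C3 the ring closes.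

What do the two atoms of the new bond bear? At one end, C3 bears the methyl group and a hydrogen, and its neighbour C2 bears one hydrogen. At the other end, C1 bears its oxygen and no hydrogen, and its neighbour C4 bears the trifluoromethoxy group, bonded through its oxygen. That group stays on C4 from reactant to product, the methyl group stays on C3, and every hydrogen stays on the carbon that holds it in the reactant.

Counted from the minimum at the reactant end of the path, the energies are electronic, at B3LYP-D3(BJ)/def2-SVP in the gas phase; how far a bond has come is measured by the share made of its change in Wiberg bond order from end to end of the path. 1.6 kcal/mol up to the saddle point, -34.8 kcal/mol from end to end of the path. At the saddle point C1-C3 measures 2.33 Å (bond order 0.21).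

There the forming bond has come 18% of its way; in its class, 176 steps computed alike, the median is 26% and eight of ten lie between 24% and 29%: this step lies under the lower end of that span. Halved at the median of their reaction energies, -29.4 kcal/mol, these steps show a median of 25% at the saddle points of the more downhill half and of 28% in the other half: in this class the bonds have come less far at the saddle points of the more downhill steps; this step is of the more downhill half. Three classes computed alike, in the order of their median reaction energies, each with that median and with the median of how far the bonds have come at its saddle points: 73 steps of the kind a 1,5-electrocyclisation of a C-vinyl nitrile ylide: -42.9 kcal/mol, 25%; this step's own class, 176 steps: -29.4 kcal/mol, 26%; 184 steps of the kind a [1,5]-sigmatropic shift of an acyl group around a cyclopentadiene ring: -2.7 kcal/mol, 49%. Within 3 points of the median of this step's class: there lie eight of ten or more of its steps, and so much a next step of the class has to allow for; less far the more downhill that next step is.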